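What exactly changes when this acylsilane reacts, and how high is its barrier?

Let us take it slowly, beginning with the groups that sit on the reacting atoms in the drawing: `COc1ccccc1[C:5](=[O:9])[Si:2](C)(C)C>>COc1ccccc1[C:5][O:9][Si:2](C)(C)C`. The step drawn here, read from left to right, is a 1,2-shift of silicon from carbon to oxygen in an acylsilane.

Look at the left-hand molecule. C5 is the carbon of a carbonyl group: it has a double bond to O9, a single bond to Si2 and a single bond to a carbon of a benzene ring. That ring is six-membered, and a methoxy group stands on the ring carbon right next to the one joined to C5. Si2 has four single bonds, one to C5 and three to methyl groups. O9 has C5 as its one neighbour. The three reacting atoms therefore form a chain, O9 to C5 to Si2, with C5 in the middle. No atom in the drawing carries a formal charge.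

Now compare the two sides, bond by bond. The Si2-O9 bond forms. The Si2-C5 bond breaks. C5-O9 drops to a single bond. That makes one bond formed and one broken, all within the same chain of three atoms. The ring, the methoxy group and the three methyl groups on Si2 are drawn the same on both sides.

What is new in the right-hand molecule is the link between silicon and oxygen. O9 now bears two neighbours, C5 and Si2, and C5 now bears two groups, the ring and O9, with no hydrogen on it and no charge drawn.

Both barriers count from the reactant at its lowest located minimum, at B3LYP-D3(BJ)/def2-SVP in the gas phase, with geometries and harmonic frequencies of that level; in this class one molecule passes through the saddle point. Zero-point energy is what a molecule's vibrations keep at absolute zero; a barrier takes in its change from starting point to saddle point. 36.8 kcal/mol in electronic energy, 35.9 kcal/mol with zero-point energy: a correction of -0.9 kcal/mol. Four in five of 81 counted reactions of the class show a correction from -1.1 kcal/mol to -0.4 kcal/mol, median -0.7 kcal/mol. Among these reactions a correction of -0.7 kcal/mol brought the electronic barrier to the one with zero-point energy, within a margin of 0.4 kcal/mol, in at least four cases in five. Here: 36.8 kcal/mol less 0.7 kcal/mol leaves 36.1 kcal/mol, against 35.9 kcal/mol computed: 0.2 kcal/mol apart, inside the margin.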